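Let us begin with what the board gives us before any number. On the left we draw `C/[C:2](c1ccccc1Cl)=[S+:1]\[O-:6]`. C2 carries a methyl group and a phenyl ring with a chlorine in the ortho position, and it is double-bonded to S1. S1 bears the formal positive charge and O6 the formal negative charge, so the chain C2, S1, O6 runs from a carbon through sulfur to an oxygen. Beside it we draw `FC(F)(F)[C:7]#[CH:9]`, a terminal alkyne. C7 carries the trifluoromethyl group and C9 carries a hydrogen.

We can see that C2 and O6 can both reach the two alkyne carbons, and that a ring of five atoms closes when they do. The alkyne can lie on the chain in two ways, and those are our two paths. The first is the path called substituted carbon at oxygen: `C/[C:2](c1ccccc1Cl)=[S+:1]\[O-:6].FC(F)(F)[C:7]#[CH:9]>>C[C@:2]1(c2ccccc2Cl)[S:1][O:6][C:7](C(F)(F)F)=[CH:9]1`. Here C2-C9 forms and O6-C7 forms, and the carbon with the trifluoromethyl group comes to be bound to oxygen. The second is the path called substituted carbon at carbon: `C/[C:2](c1ccccc1Cl)=[S+:1]\[O-:6].FC(F)(F)[C:7]#[CH:9]>>C[C@@:2]1(c2ccccc2Cl)[S:1][O:6][CH:9]=[C:7]1C(F)(F)F`. Here C2-C7 forms and O6-C9 forms, and the carbon with the trifluoromethyl group comes to be bound to C2. On each path two bonds form, C2-S1 drops to a single bond, and C7-C9 drops from a triple to a double bond. The same atoms take part, and we tell the paths apart by which alkyne carbon meets C2 and which meets O6.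

What might we say from the structures alone? The forecaster reasoned that C2 would be the nucleophilic terminus of the chain. It reasoned that the methyl group and the aryl ring would push electron density toward C2. The forecaster argued that the trifluoromethyl group should polarise the alkyne and make C9 the more electrophilic carbon. It reasoned that negative charge developing on C7 would be stabilised by the fluorines. The best orbital match would then put C2 onto C9 and O6 onto C7. The forecaster thought that the carbon with the trifluoromethyl group would find the methyl group and the ortho chlorine in its way at C2. It thought that bonding this carbon to the small oxygen terminus would cost little. The forecaster expected that the substituted carbon at oxygen path would have the lower barrier.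

What follows is electronic energy at ωB97M-V/def2-TZVP on geometries from B3LYP-D3(BJ)/def2-SVP in the gas phase wherever nothing else is named, with each barrier counted from the separated molecules. On the two barriers, the blind forecast that the substituted carbon at oxygen path would have the lower barrier does not hold: the barrier in electronic energy above the separated molecules at ωB97M-V/def2-TZVP//B3LYP-D3(BJ)/def2-SVP in the gas phase on the substituted carbon at oxygen path, 19.5 kcal/mol, and that on the substituted carbon at carbon path, 18.8 kcal/mol, are about the same.

We write the gap between them on the board: the barrier in electronic energy above the separated molecules at ωB97M-V/def2-TZVP//B3LYP-D3(BJ)/def2-SVP in the gas phase of the substituted carbon at carbon path and that of the substituted carbon at oxygen path lie 0.7 kcal/mol apart, which counts as about the same. The substituted carbon at carbon path and the substituted carbon at oxygen path lie too close to name a winner.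

What do the two saddle points look like, then? On both paths the reacting atoms form a ring of five atoms, and we can ask how far each new bond has come. Bond orders are Wiberg bond orders in the IAO basis, at B3LYP-D3(BJ)/def2-SVP. We take the substituted carbon at oxygen path now. C2-C9 has covered 32% of the way to its product bond order at the transition state of the substituted carbon at oxygen path, and O6-C7 has covered 28% of the way to its product bond order. We put the same question to the substituted carbon at carbon path. C2-C7 has covered 25% of the way to its product bond order at the transition state of the substituted carbon at carbon path, and O6-C9 has covered 33% of the way to its product bond order.

Now we set the two saddle points next to each other, one question at a time. For the average over the two new bonds, the mean share of their change in bond order that the two forming bonds have made at the transition state of the substituted carbon at oxygen path, 30%, and that at the transition state of the substituted carbon at carbon path, 29%, are about the same. Turning to synchronicity, the synchronicity at the transition state of the substituted carbon at oxygen path, 0.94, is larger than that at the transition state of the substituted carbon at carbon path, 0.88. As for where the saddle points stand along the way, the transition state is early in both paths.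

Now the products. The first path leads to `C[C@@]1(c2ccccc2Cl)C=C(C(F)(F)F)OS1` and the second to `C[C@@]1(c2ccccc2Cl)SOC=C1C(F)(F)F`. Each is a ring of five atoms holding sulfur and oxygen side by side, and the two differ in where the trifluoromethyl group sits. Comparing the two sides of each reaction, the reaction energy in electronic energy between the separate, relaxed molecules of the two sides at ωB97M-V/def2-TZVP//B3LYP-D3(BJ)/def2-SVP in the gas phase on the substituted carbon at oxygen path, -55.8 kcal/mol, and that on the substituted carbon at carbon path, -56.1 kcal/mol, are about the same.

One pair of barriers remains for us to write down. The barrier in electronic energy above the separated molecules at B3LYP-D3(BJ)/def2-SVP in the gas phase on the substituted carbon at oxygen path, 11.0 kcal/mol, is higher than that on the substituted carbon at carbon path, 8.2 kcal/mol.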